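The groups on the reacting atoms can be read off the drawing: `O=C(C(F)(F)F)[C:9]#[N+:7][S-:5].C[C:1](c1cccs1)=[O:4]>>C[C@@:1]1(c2cccs2)[C:9](C(=O)C(F)(F)F)=[N:7][S:5][O:4]1`. Partner A is `O=C([C:9]#[N+:7][S-:5])C(F)(F)F`, which bears S5, N7 and C9, and partner B is `C[C:1](=[O:4])c1cccs1`, which bears C1 and O4. C9 carries a carbonyl group that bears a trifluoromethyl group, and a triple bond joins C9 to N7. N7 has a formal plus charge and is bonded to S5, which has a formal minus charge. C1 carries a methyl group and a thiophene ring, and a double bond joins C1 to O4.

The step drawn here, read from left to right, is a 1,3-dipolar cycloaddition of a nitrile sulfide to a carbonyl group. This way round is one of two ways in which these two partners could add; calculation alone does not settle which way such partners take in an experiment.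

Which bonds have to change? C9-C1 and S5-O4 form, and a ring of five atoms closes: C1, C9, N7, S5 and O4. C1-O4 drops to a single bond, and C9-N7 goes from triple as drawn to double as drawn.

Does the path pause at an intermediate on the way to this ring? The path runs in one stage.

How long are the new bonds at the saddle point? The optimised structure has 1.98 Å for C9-C1 and 2.35 Å for S5-O4 at the transition state. In the product ring the calculation finds C9-C1 at 1.55 Å at the product end of the path and S5-O4 at 1.70 Å.

How far has each new bond come? By bond order is meant the Wiberg bond order in the IAO basis, by charge the IAO charge, at B3LYP-D3(BJ)/def2-SVP. C9-C1 has made 48% of its change in bond order at the transition state, and S5-O4 has made 35% of its change in bond order. The two forming bonds have made 42% of their change in bond order on average, with a synchronicity of 0.85 at the transition state. The two multiple bonds of the drawing show a C9-N7 bond order of 1.89 at the transition state and a C1-O4 bond order of 1.42.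

Where does this structure lie between the two ends of the path? The saddle point is central.

Which partner gives electrons on the way there? Partner A has given up 0.15 e of charge at the transition state, and partner B has taken up 0.15 e of charge at the transition state. The sulfur end of partner A shows 0.07 e on S5 at the reactant end of the path, next to 0.37 e on S5 at the transition state.

How high is the barrier? What follows is electronic energy at M06-2X/def2-TZVP on geometries from B3LYP-D3(BJ)/def2-SVP in the gas phase, with each barrier counted from the complex of the two partners, wherever nothing else is named. The calculation gives a barrier of 27.2 kcal/mol above the complex of the two partners, in electronic energy at M06-2X/def2-TZVP//B3LYP-D3(BJ)/def2-SVP in the gas phase.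

What does it cost to bend each partner into shape? The electronic distortion energy of partner A at B3LYP-D3(BJ)/def2-SVP in the gas phase, 25.5 kcal/mol, is larger than that of partner B, 14.3 kcal/mol.

Where does the step end? The path arrives at the ring with a reaction energy that comes to -16.8 kcal/mol between the minima at the two ends of the path, in electronic energy at M06-2X/def2-TZVP//B3LYP-D3(BJ)/def2-SVP in the gas phase.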